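Which bonds change in the step `C/[N:5]=[CH:8]/[CH-:6][N+:4]#[C:2]c1cccc(C#N)c1>>C[n:5]1[cH:8][cH:6][n:4][c:2]1-c1cccc(C#N)c1`, what does the transition state look like, how high is the barrier and where does the step end?

One bond forms, C2-N5, and no bond breaks. C6-C8 gains double-bond character, and C8-N5 drops to a single bond. C2-N4 is drawn as a triple bond in the reactant and as a ring bond in the product. The step drawn here, read from left to right, is a ring closure of a C-imidoyl nitrile ylide to an imidazole. The product holds a five-membered ring. C2 bears the phenyl ring with its cyano group, N5 bears the methyl group, and C6 and C8 each carry one hydrogen. N4 has the formal positive charge and C6 the formal negative one. The new bond joins the two ends of the chain C2, N4, C6, C8, N5.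

How far apart do these ends stand at the transition state? The optimised structure has a C2-N5 distance of 2.66 Å at the transition state, and the step ends with a C2-N5 distance of 1.38 Å at the product end of the path. Charges are IAO charges and bond orders are Wiberg bond orders in the IAO basis, at B3LYP-D3(BJ)/def2-SVP. How far has the new bond come? C2-N5 has made 7% of its change in bond order at the transition state, with a bond order of 0.15 for C2-N5. And the bonds along the chain? The same structure shows a bond order of 1.20 for C6-C8, a bond order of 2.18 for C2-N4 and a bond order of 1.73 for C8-N5. The transition state is early.

What happens to the charge at the two ends of the new bond? The calculation places a charge of 0.04 e on C2 at the reactant end of the path and a charge of 0.18 e on C2 at the transition state. At the other end, N5 has a charge of -0.30 e on N5 at the reactant end of the path and a charge of -0.33 e on N5 at the transition state.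

Now the energies: energies are given in free energy (low modes after Grimme, 1 M) at ωB97M-V/def2-TZVP//B3LYP-D3(BJ)/def2-SVP in the gas phase and a barrier is counted from the reactant at its lowest located minimum, unless something else is named. How high is the climb? This step has a 3.0 kcal/mol barrier in free energy (low modes after Grimme, 1 M) above the reactant at its lowest located minimum at ωB97M-V/def2-TZVP//B3LYP-D3(BJ)/def2-SVP in the gas phase. Where does it end? The imidazole product comes with a reaction energy that comes to -62.4 kcal/mol in free energy (low modes after Grimme, 1 M) between the reactant and the product, each at its lowest located minimum at ωB97M-V/def2-TZVP//B3LYP-D3(BJ)/def2-SVP in the gas phase.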